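Notes to self on the fragmentation `O=[CH:7][N:5](O)[CH2:9][OH:8]>>O[N:5]=[CH2:9].O=[CH:7][OH:8]`. What the forecaster could see: the drawn structures, the list of bonds that change, the level of theory and the medium. What it could not see: any energy, any distance, any bond order from the calculation.

What the drawing says, for anyone. The reactant `O=[CH:7][N:5](O)[CH2:9][OH:8]` has a nitrogen, N5, that carries three things: a formyl group through C7, a hydroxyl group, and a hydroxymethyl group through C9. O8 is the hydroxyl oxygen on C9. The products are `[CH2:9]=[N:5]O` and `O=[CH:7][OH:8]`. To get there, C7-O8 forms, N5-C7 breaks and C9-O8 breaks. The drawn single bond C9-N5 rises to a double bond. The reacting atoms O8, C9, N5 and C7 make a ring of four atoms at the transition state. The formyl group ends up on oxygen where it used to sit on nitrogen.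

Now the forecaster's reasoning. The forecaster pictured O8 swinging onto C7 while its own link to C9 loosened and the amide bond gave way, all in a single event. It reasoned that an oxygen lone pair would attack the carbonyl carbon while the nitrogen lone pair pushed C7 out, though it was mistaken about the nitrogen lone pair, which can push O8 off C9 but cannot expel C7. The forecaster argued that this kind of electron flow should keep the cost under that of a true four-centre exchange of bonds. On the other side of the ledger, the forecaster held that two bonds break against one that forms, and that the amide's stabilisation would have to be disrupted. It thought that the hydroxyl group on nitrogen might help the developing double bond, and that a neutral hydroxyl oxygen would be a mediocre attacking group. From these points the forecaster guessed its barrier.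

For the geometry, the forecaster reasoned that O8 would have to come close enough to give C7 tetrahedral character before the amide bond yielded, so it expected C7-O8 to be advanced but still long. It expected N5-C7 to be stretched only somewhat from its amide value. The forecaster judged that forming and breaking would each stand near the middle of their change, so it expected a central transition state.

Then the calculation. The saddle point has a single imaginary frequency of 585i cm-1, and its four-membered ring shows C7-O8 at 1.70 Å and N5-C7 at 1.62 Å and C9-O8 at 1.96 Å at the transition state. For reference, the starting minimum has an N5-C7 distance of 1.36 Å at the reactant end of the path and a C9-O8 distance of 1.40 Å. A word on definitions: the bond orders are of Wiberg's kind, in the IAO basis and the charges are IAO charges, at B3LYP-D3(BJ)/def2-SVP. How far is each bond? C7-O8 has made 46% of its change in bond order at the transition state, and N5-C7 has made 43% of its change in bond order. C9-O8 has made 60% of its change in bond order. On average the three forming and breaking bonds stand at 49% of their change in bond order, and the calculation gives a synchronicity of 0.90 at the transition state. As for the motion along the imaginary mode, of the stretching of the three forming and breaking bonds in the imaginary mode, C9-O8 makes up 54%. The path has a single stage.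

Next the energies, with the convention up front: energies are given in electronic energy at ωB97M-V/def2-TZVP//B3LYP-D3(BJ)/def2-SVP in the gas phase, unless something else is named, and a barrier is counted from the minimum at the reactant end of the path. The calculation gives a barrier of 60.2 kcal/mol in electronic energy above the minimum at the reactant end of the path at ωB97M-V/def2-TZVP//B3LYP-D3(BJ)/def2-SVP in the gas phase. Across the whole step it gives a reaction energy of -6.3 kcal/mol in electronic energy between the minima at the two ends of the path at ωB97M-V/def2-TZVP//B3LYP-D3(BJ)/def2-SVP in the gas phase.

Verdicts, item by item. On the height: the blind forecast of 38.0 kcal/mol for the barrier in electronic energy above the minimum at the reactant end of the path at ωB97M-V/def2-TZVP//B3LYP-D3(BJ)/def2-SVP in the gas phase came out 22.2 kcal/mol too low. On the new bond to oxygen: the blind forecast of 1.85 Å for C7-O8 at the transition state came out 0.15 Å too long, which counts as a hit. On the amide bond: the forecast of 1.65 Å for N5-C7 came out 0.03 Å too long, which counts as a hit. On where the saddle point sits along the path: the blind forecast that the transition state would be central holds: this is a central transition state.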